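Let us look at what sits on the reacting atoms in `O=[N+]([O-])c1ccc([C:4]#[N+:5][CH2-:3])cc1.[CH:6]#[CH:7]>>O=[N+]([O-])c1ccc([C:4]2=[N:5][CH2:3][CH:7]=[CH:6]2)cc1`. C4 carries a phenyl ring, and that ring has a nitro group at the position opposite. Next to C4 stands N5 with a formal positive charge, and next to N5 stands the methylene end C3 with a formal negative charge. The partner is the bare alkyne: C6 and C7 carry one hydrogen each and nothing else.

We follow the labels across the arrow. Two bonds must form, C4-C6 and C3-C7. C6-C7 and C4-N5 are triple on the left and double on the right. The product has a five-membered ring with one nitrogen in it, and the nitrophenyl group stays on that ring.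

The step drawn here, read from left to right, is a 1,3-dipolar cycloaddition of a nitrile ylide to an alkyne.

We take the saddle point and the minima on both sides as optimised at B3LYP-D3(BJ)/def2-SVP, and every other level here is a single point on those geometries. How high does the saddle point lie above the two separated molecules? What happens to that number when the level changes and the geometries stay? And what energy separates the product from the starting pair?

We need a convention before any number: unless something else is named, barriers are counted from the separated molecules and given in electronic energy, in the gas phase, at B3LYP-D3(BJ)/def2-SVP.

We take the shifts one level at a time. For the first of the single points, set against B3LYP-D3(BJ)/def2-SVP, M06-2X/6-311+G(d,p)//B3LYP-D3(BJ)/def2-SVP raises the barrier, counted from the separated molecules, by 2.2 kcal/mol; both barriers are in electronic energy in the gas phase. For the second, set against B3LYP-D3(BJ)/def2-SVP, PBE0-D3(BJ)/def2-TZVP//B3LYP-D3(BJ)/def2-SVP moves the barrier, counted from the separated molecules, by 0.4 kcal/mol: the two values count as about the same; both barriers are in electronic energy in the gas phase.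

Now we write the heights themselves on the board: with the saddle point and the minima on both sides kept as optimised at B3LYP-D3(BJ)/def2-SVP, the barrier in electronic energy above the separated molecules in the gas phase comes to 4.6 kcal/mol at B3LYP-D3(BJ)/def2-SVP, 6.8 kcal/mol at M06-2X/6-311+G(d,p) and 4.2 kcal/mol at PBE0-D3(BJ)/def2-TZVP.

We turn to the other end of the path, where `O=[N+]([O-])c1ccc(C2=NCC=C2)cc1` stands against `[CH2-][N+]#Cc1ccc([N+](=O)[O-])cc1` and `C#C`. The calculation has a reaction energy that comes to -96.0 kcal/mol in electronic energy between the separate, relaxed molecules of the two sides at B3LYP-D3(BJ)/def2-SVP in the gas phase. Next on the board goes a reaction energy that comes to -96.0 kcal/mol in electronic energy between the separate, relaxed molecules of the two sides at M06-2X/6-311+G(d,p)//B3LYP-D3(BJ)/def2-SVP in the gas phase. The last line carries a reaction energy that comes to -102.5 kcal/mol in electronic energy between the separate, relaxed molecules of the two sides at PBE0-D3(BJ)/def2-TZVP//B3LYP-D3(BJ)/def2-SVP in the gas phase.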